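`C/[N:5]=[C:1](/N)[N:9]=[C:6](C)C`

Four atoms carry all the change in this step: N5, C1, N9 and C6, and at the saddle point these reacting atoms form a ring of four. The open-chain starting material is `C/[N:5]=[C:1](/N)[N:9]=[C:6](C)C`. In it N5 bears a methyl group and is doubly bonded to C1. C1 also holds an amino group and is singly bonded to N9. N9 in turn is doubly bonded to C6, the carbon with two methyl groups. The product is `C[N:5]1[C:6](C)(C)[N:9]=[C:1]1N`.

Reading the two drawings side by side gives the bookkeeping. C6-N5 forms. C6-N9 drops to a single bond. C1-N9 rises to a double bond. C1-N5 drops to a single bond. The amino group and the three methyl groups stay where they are.

The saddle point and the minima on both sides of it were optimised at B3LYP-D3(BJ)/def2-SVP; every other level is a single point on those geometries. For somebody who wants to use such a result, the questions are practical ones. How high is the climb from the open chain to the saddle point? What does the product cost against the starting material? And how much does the answer move when the level changes?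

A word on conventions comes next: what follows is electronic energy at B3LYP-D3(BJ)/def2-SVP in the gas phase wherever nothing else is named, with each barrier counted from the minimum at the reactant end of the path.

On the barrier, the calculation finds that with the saddle point and the minima on both sides kept as optimised at B3LYP-D3(BJ)/def2-SVP, the barrier in electronic energy above the minimum at the reactant end of the path in the gas phase comes to 47.8 kcal/mol at B3LYP/def2-SVP, 48.7 kcal/mol at ωB97M-V/def2-TZVP and 47.5 kcal/mol at B3LYP-D3(BJ)/def2-SVP.

The reaction energies follow in the same order of levels. The calculation gives a reaction energy of 10.1 kcal/mol in electronic energy between the minima at the two ends of the path at B3LYP/def2-SVP//B3LYP-D3(BJ)/def2-SVP in the gas phase. Next comes a reaction energy of 7.5 kcal/mol in electronic energy between the minima at the two ends of the path at ωB97M-V/def2-TZVP//B3LYP-D3(BJ)/def2-SVP in the gas phase. The geometry's own level gives a reaction energy of 10.2 kcal/mol in electronic energy between the minima at the two ends of the path at B3LYP-D3(BJ)/def2-SVP in the gas phase.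

Now the shifts of the barrier. As for the dispersion term, at B3LYP-D3(BJ)/def2-SVP, in electronic energy, the D3(BJ) dispersion term moves the barrier, counted from the minimum at the reactant end of the path, by 0.3 kcal/mol, which counts as about the same. As for the other functional and basis set, going from B3LYP-D3(BJ)/def2-SVP to ωB97M-V/def2-TZVP//B3LYP-D3(BJ)/def2-SVP, in electronic energy in the gas phase, raises the barrier, counted from the minimum at the reactant end of the path, by 1.2 kcal/mol.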